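Notes to self on this fork. The alkene `C[C:6](C)=[CH:4]C1CCCC1` carries two methyl groups on C6 and a cyclopentyl group on C4. C4 also keeps one hydrogen, and C6 has none. The partner `[N-:2]=[N+:9]=[O:7]` is a chain of three atoms with N9 in the middle: N2 at one end with the formal minus charge, N9 with the formal plus charge, and O7 at the other end. Both ends of the chain have to find an alkene carbon, and there are two ways to pair them up.

Pairing one is the methyl-bearing carbon at oxygen path: `[N-:2]=[N+:9]=[O:7].C[C:6](C)=[CH:4]C1CCCC1>>C[C:6]1(C)[O:7][N:9]=[N:2][C@H:4]1C1CCCC1`. Here O7-C6 forms and N2-C4 forms. Pairing two is the methyl-bearing carbon at nitrogen path: `[N-:2]=[N+:9]=[O:7].C[C:6](C)=[CH:4]C1CCCC1>>C[C:6]1(C)[N:2]=[N:9][O:7][C@@H:4]1C1CCCC1`. Here O7-C4 forms and N2-C6 forms. Either way the drawn product has a ring of five atoms, built from C4, C6, O7, N9 and N2. In both products C4-C6 drops to a single bond and O7-N9 drops to a single bond. The atoms are the same on both sides of the fork, and only the pairing differs.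

Which pairing comes with the lower barrier? The forecaster reasoned that N2 would be the electron-deficient end of the chain and would reach for the alkene. The forecaster thought that the two methyl groups should stabilize positive charge building up on C6. With N2 going to C4, that charge would sit on C6 and oxygen would then close onto it. With N2 going to C6, positive charge would be forced onto C4, where it should be less stabilized. The forecaster expected that the methyl-bearing carbon at oxygen path would have the lower barrier.

The setting, unless another is named: electronic energy, ωB97M-V/def2-TZVP//B3LYP-D3(BJ)/def2-SVP, the gas phase, with a barrier measured from the separated molecules. On the barriers: the blind forecast that the methyl-bearing carbon at oxygen path would have the lower barrier does not hold: the barrier in electronic energy above the separated molecules at ωB97M-V/def2-TZVP//B3LYP-D3(BJ)/def2-SVP in the gas phase on the methyl-bearing carbon at oxygen path, 27.6 kcal/mol, and that on the methyl-bearing carbon at nitrogen path, 28.2 kcal/mol, are about the same.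

Now to the saddle points, one pairing at a time. The bond orders are of Wiberg's kind, in the IAO basis, at B3LYP-D3(BJ)/def2-SVP. For pairing one, the optimised structure has lengths of 2.14 Å for O7-C6 and 2.03 Å for N2-C4 at the transition state of the methyl-bearing carbon at oxygen path. In bond order terms, O7-C6 has made 32% of its change in bond order, and N2-C4 has made 44% of its change in bond order. For pairing two, the optimised structure has lengths of 2.13 Å for O7-C4 and 2.03 Å for N2-C6 at the transition state of the methyl-bearing carbon at nitrogen path. Again in bond order terms, O7-C4 has made 34% of its change in bond order, and N2-C6 has made 44% of its change in bond order. As for the position along the reaction coordinate, the transition state is early in both paths.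

Setting the two barriers side by side, the barrier in electronic energy above the separated molecules at ωB97M-V/def2-TZVP//B3LYP-D3(BJ)/def2-SVP in the gas phase of the methyl-bearing carbon at nitrogen path and that of the methyl-bearing carbon at oxygen path lie 0.6 kcal/mol apart, which counts as about the same. The methyl-bearing carbon at oxygen path and the methyl-bearing carbon at nitrogen path lie too close to name a winner. On the product side, the reaction energy in electronic energy between the separate, relaxed molecules of the two sides at ωB97M-V/def2-TZVP//B3LYP-D3(BJ)/def2-SVP in the gas phase on the methyl-bearing carbon at oxygen path, -16.0 kcal/mol, and that on the methyl-bearing carbon at nitrogen path, -15.3 kcal/mol, are about the same. For a second look at the barriers, the barrier in electronic energy above the separated molecules at B3LYP-D3(BJ)/def2-SVP in the gas phase on the methyl-bearing carbon at oxygen path, 21.9 kcal/mol, and that on the methyl-bearing carbon at nitrogen path, 22.6 kcal/mol, are about the same.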